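Here is the step for today, so keep your eye on it: `CC[S+:9]([CH2:7][CH3:2])[CH-:8]c1ccc(Br)cc1>>[CH2:2]=[CH2:7].CC[S:9][CH2:8]c1ccc(Br)cc1`. The forecaster thought that the carbanionic carbon C8 would act as the base and would pull H2 off C2. You can see the ground for that thought in the drawing. C8 carries the formal negative charge and the bromophenyl ring, and it is bonded to S9, which carries the formal positive charge. S9 also holds two ethyl groups. In one of them C7 is the carbon on sulfur and C2 is the terminal carbon that bears H2. Which bonds must you watch? H2-C8 forms, H2-C2 breaks, C7-S9 breaks, and C2-C7 rises to a double bond. That leaves two molecules, `C=C` and the sulfide `CC[S:9][CH2:8]c1ccc(Br)cc1`, and S9 ends up neutral. As drawn, from left to right, this step is an alpha',beta elimination of a free sulfonium ylide over five centres, the ylide carbon taking the beta hydrogen, giving an alkene and a sulfide.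

How would somebody with only these structures get from the drawing to numbers? The forecaster judged that a strong base was meeting an ordinary unactivated alkyl hydrogen. It reasoned that the hydrogen transfer should be only modestly advanced at the top of the barrier. It expected C7-S9 to be noticeably elongated at that point because the positive charge on S9 would have to be neutralised and the pi bond between C2 and C7 would have to begin to form. And the height? The forecaster thought that the bromophenyl ring would delocalise the carbanion and would raise the barrier somewhat. It expected the loss of that stabilisation to cost energy as well. It reasoned that the release of the alkene and the neutralising of the charges would supply a driving force strong enough to keep the barrier in check. It inferred one figure for the barrier and one distance each for H2-C2 and C7-S9. The forecaster concluded that the transition state would be central.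

Now you put the drawing aside and open the calculation. One convention comes in place ahead of any energy: unless something else is named, barriers are counted from the minimum at the reactant end of the path and given in electronic energy, in the gas phase, at ωB97M-V/def2-TZVP//B3LYP-D3(BJ)/def2-SVP. How high is the climb over the saddle point? Across the methods, the barrier in electronic energy above the minimum at the reactant end of the path in the gas phase, always with the saddle point and the minima on both sides as optimised at B3LYP-D3(BJ)/def2-SVP, comes to 12.9 kcal/mol at B3LYP-D3(BJ)/def2-SVP, 14.9 kcal/mol at B3LYP/6-31G(d), 13.9 kcal/mol at B3LYP-D3(BJ)/6-31G(d), 21.2 kcal/mol at M06-2X/def2-TZVP and 22.3 kcal/mol at ωB97M-V/def2-TZVP. The blind forecast of 22.0 kcal/mol for the barrier in electronic energy above the minimum at the reactant end of the path at ωB97M-V/def2-TZVP//B3LYP-D3(BJ)/def2-SVP in the gas phase turned out 0.3 kcal/mol too low, which counts as a hit. What about the two ends of the path? The calculation places between them a reaction energy of -22.0 kcal/mol at ωB97M-V/def2-TZVP//B3LYP-D3(BJ)/def2-SVP in the gas phase, in electronic energy, between the minima at the two ends of the path. Does a surrounding medium matter for the climb? The barrier, counted from the reactant at its lowest located minimum, rises by 1.6 kcal/mol on the way from the gas phase into the SMD (solvation model based on density) continuum model of toluene, at B3LYP-D3(BJ)/def2-SVP, in electronic energy. For the second medium, the barrier, counted from the reactant at its lowest located minimum, rises by 3.3 kcal/mol on the way from the gas phase into the SMD (solvation model based on density) continuum model of acetonitrile, at B3LYP-D3(BJ)/def2-SVP, in electronic energy.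

Now take the bonds one at a time, beginning with the carbon that gives up its hydrogen. The optimised structures have H2-C2 measuring 1.10 Å at the reactant end of the path and H2-C2 measuring 1.24 Å at the transition state. The forecast of 1.34 Å for H2-C2 turned out 0.10 Å too long, which counts as a hit. Next comes the bond to sulfur, with C7-S9 measuring 1.88 Å at the reactant end of the path and C7-S9 measuring 2.46 Å at the transition state. The forecast of 2.38 Å for C7-S9 turned out 0.08 Å too short, which counts as a hit. For the forming bond, the path offers H2-C8 measuring 1.62 Å and H2-C8 measuring 1.10 Å at the product end of the path. H2-C2 at the transition state, 1.24 Å, is shorter than H2-C8, 1.62 Å. The atoms H2, C2, C7 and S9 define a dihedral, and the saddle point has an angle H2-C2-C7-S9 of 2° at the transition state.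

One more convention, and you can read the bonds themselves: charges are IAO charges and bond orders are Wiberg bond orders in the IAO basis, at B3LYP-D3(BJ)/def2-SVP. The saddle point has an H2-C8 bond order of 0.29 at the transition state, an H2-C2 bond order of 0.64 and a C7-S9 bond order of 0.37. Between the two carbons of the departing ethyl group you find a C2-C7 bond order of 1.31. And the atoms that carry the formal charges in the drawing? The reactant end has S9 with a charge of 0.72 e at the reactant end of the path, and the saddle point has S9 with a charge of 0.38 e at the transition state. On the ylide carbon the reactant end has C8 with a charge of -0.59 e at the reactant end of the path, and the saddle point has C8 with a charge of -0.41 e at the transition state.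

What does the whole path look like? The path has a single stage. Along it, along the path H2-C2 and H2-C8 change together. How far has each bond come at the top? H2-C8 has made 30% of its change in bond order at the transition state. H2-C2 has made 33% of its change in bond order. C7-S9 has made 56% of its change in bond order. Put the three side by side, and on average the three forming and breaking bonds stand at 40% of their change in bond order. The blind forecast that the transition state would be central does not hold: this is an early transition state.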